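The forecaster's first thought was that this should be a group transfer closed into a ring, with hydrogen moving on one side and an ethyl carbon on the other. I want to follow that reasoning and then set the calculation against it.

I start with what is drawn. The reaction is `[NH:8]=[CH2:3].CC[CH:9]([NH2:5])[CH2:7]C>>[H]/[N:5]=[CH:9]/CC.C[CH2:7][CH2:3][NH2:8]`. To fix the names, partner A is `CC[CH:9]([NH2:5])[CH2:7]C`, which bears H5, N5, C7 and C9, and partner B is `[CH2:3]=[NH:8]`, which bears C3 and N8. On the amine, H5 sits on N5, N5 sits on C9, and C9 carries C7. On the imine, C3 is joined to N8. H5-N5 breaks. N8-H5 forms. C7-C9 breaks. C3-C7 forms. C9-N5 rises to a double bond. C3-N8 drops to a single bond. The reacting atoms make a ring of six atoms at the transition state. That much I can read off.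

Now the forecaster's argument. The forecaster reasoned that the step should be allowed in a single motion. It reasoned that the cost would come from the carbon-carbon single bond that must open while a new one closes in the same ring. The forecaster judged an alkyl carbon to be a poor shuttle compared with hydrogen, since its directional orbital could bridge two partners only badly. From that the forecaster expected a high barrier of the kind it assumed for carbon migration. The forecaster thought that the bonds lost and the bonds made would nearly balance, so the step should be close to thermoneutral. It therefore expected a transition state in the middle of the path. The forecaster expected C7-C9 to be stretched beyond a normal single bond at that point. It thought the light hydrogen would be easily shared, and it expected H5 to stand already fairly close to N8.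

I turn to the optimised saddle point. I take the carbon side to begin with. At the start I have C7-C9 measuring 1.54 Å at the reactant end of the path. At the saddle point the geometry shows C7-C9 measuring 2.43 Å at the transition state. On this distance, the forecast of 2.15 Å for C7-C9 is 0.28 Å shorter than the calculated value. The partner bond on the carbon side comes with C3-C7 measuring 2.27 Å.

Next the hydrogen. Its old bond appears with H5-N5 measuring 1.18 Å. Its new bond appears with N8-H5 measuring 1.39 Å. The forecast of 1.30 Å for N8-H5 is 0.09 Å shorter than the calculated value and counts as a hit. The vibration that carries the system over the top is a single imaginary frequency of 956i cm-1.

How far has each bond come? A convention is needed here: charges are IAO charges and bond orders are Wiberg bond orders in the IAO basis, at B3LYP-D3(BJ)/def2-SVP. For the carbon bond that opens, C7-C9 has covered 68% of the way to its product bond order at the transition state. For the carbon bond that closes, C3-C7 has covered 41% of the way to its product bond order. On the hydrogen side, H5-N5 has covered 40% of the way to its product bond order, and N8-H5 has covered 37% of the way to its product bond order. Across the set, the four forming and breaking bonds have made 46% of their change in bond order on average. As to where the saddle point lies, the blind forecast that the transition state would be central holds: the saddle point is central.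

Now the energy. Another convention: energies are given in electronic energy at ωB97M-V/def2-TZVP//B3LYP-D3(BJ)/def2-SVP in the gas phase, unless something else is named, and a barrier is counted from the separated molecules. I ask what each molecule pays to reach its shape at the top. In the decomposition, the 83.8 kcal/mol of electronic energy to distort partner A, the 7.3 kcal/mol of electronic energy to distort partner B and the electronic interaction energy of -31.6 kcal/mol between them add up to the barrier of 59.5 kcal/mol in electronic energy above the separated molecules at B3LYP-D3(BJ)/def2-SVP in the gas phase. The reaction as a whole has a -4.0 kcal/mol reaction energy in electronic energy between the separate, relaxed molecules of the two sides at ωB97M-V/def2-TZVP//B3LYP-D3(BJ)/def2-SVP in the gas phase. Last comes the height itself. The calculation finds a barrier in electronic energy above the separated molecules at ωB97M-V/def2-TZVP//B3LYP-D3(BJ)/def2-SVP in the gas phase that comes to 71.6 kcal/mol. Against that height, the blind forecast of 52.0 kcal/mol for the barrier in electronic energy above the separated molecules at ωB97M-V/def2-TZVP//B3LYP-D3(BJ)/def2-SVP in the gas phase lies 19.6 kcal/mol under the calculated value.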